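Two bonds change in `C1CC[S:5]C1.C1C[CH:6]([F:7])C1>>C1CC[S+:5]([CH:6]2CCC2)C1.[F-:7]`: S5-C6 forms and C6-F7 breaks. As drawn, from left to right, this step is a bimolecular alkylation of a sulfide by an alkyl halide to a sulfonium salt.

The sulfide `C1CC[S:5]C1` is a five-membered ring, and the alkyl halide `[F:7][CH:6]1CCC1` is a four-membered ring bearing one fluorine. In `C1C[CH:6]([S+:5]2CCCC2)C1`, S5 carries three carbon substituents and the formal positive charge, and F7 ends as the anion `[F-]`. How high is the saddle point between these two ends? To which kind of energy does that height belong, and where does the count begin?

The height needs a convention. Energies are given in electronic energy at ωB97M-V/def2-TZVP//B3LYP-D3(BJ)/ma-def2-SVP (with p functions on hydrogen) in a conductor-like polarizable continuum model of acetonitrile, unless something else is named, and a barrier is counted from the separated molecules; the geometries were optimised in that medium too. The calculation gives the step a 38.6 kcal/mol barrier in electronic energy above the separated molecules at ωB97M-V/def2-TZVP//B3LYP-D3(BJ)/ma-def2-SVP (with p functions on hydrogen) in a conductor-like polarizable continuum model of acetonitrile.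

What becomes of this figure as the kind of energy changes? Adding the vibrational ground state brings a 37.8 kcal/mol barrier in electronic energy with zero-point energy above the separated molecules at ωB97M-V/def2-TZVP//B3LYP-D3(BJ)/ma-def2-SVP (with p functions on hydrogen) in a conductor-like polarizable continuum model of acetonitrile. Enthalpy is the next kind, and the step has a 38.2 kcal/mol barrier in enthalpy above the separated molecules at ωB97M-V/def2-TZVP//B3LYP-D3(BJ)/ma-def2-SVP (with p functions on hydrogen) in a conductor-like polarizable continuum model of acetonitrile.

The free energy of activation is the difference in Gibbs free energy between the transition state and the starting point, at a stated temperature and standard state. Here the step has a 48.7 kcal/mol barrier in free energy (harmonic, 1 atm) above the separated molecules at ωB97M-V/def2-TZVP//B3LYP-D3(BJ)/ma-def2-SVP (with p functions on hydrogen) in a conductor-like polarizable continuum model of acetonitrile. A separate treatment of the low modes brings a 49.6 kcal/mol barrier in free energy (low modes after Grimme, 1 atm) above the separated molecules at ωB97M-V/def2-TZVP//B3LYP-D3(BJ)/ma-def2-SVP (with p functions on hydrogen) in a conductor-like polarizable continuum model of acetonitrile. A change of standard state then brings a 46.8 kcal/mol barrier in free energy (harmonic, 1 M) above the separated molecules at ωB97M-V/def2-TZVP//B3LYP-D3(BJ)/ma-def2-SVP (with p functions on hydrogen) in a conductor-like polarizable continuum model of acetonitrile. With the low modes treated after Grimme in that standard state, the step has a 47.7 kcal/mol barrier in free energy (low modes after Grimme, 1 M) above the separated molecules at ωB97M-V/def2-TZVP//B3LYP-D3(BJ)/ma-def2-SVP (with p functions on hydrogen) in a conductor-like polarizable continuum model of acetonitrile.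

All of these figures count from the separated molecules. The two partners also form a complex, a minimum at the reactant end of the path, and that minimum offers a second zero. From there the saddle point stands at a 41.8 kcal/mol barrier in electronic energy above the complex of the two partners at ωB97M-V/def2-TZVP//B3LYP-D3(BJ)/ma-def2-SVP (with p functions on hydrogen) in a conductor-like polarizable continuum model of acetonitrile. The corresponding free-energy figure is a 42.4 kcal/mol barrier in free energy (harmonic, 1 M) above the complex of the two partners at ωB97M-V/def2-TZVP//B3LYP-D3(BJ)/ma-def2-SVP (with p functions on hydrogen) in a conductor-like polarizable continuum model of acetonitrile.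

How far apart do the two zeros lie? Counted from the complex of the two partners the barrier in electronic energy at B3LYP-D3(BJ)/ma-def2-SVP (with p functions on hydrogen) in a conductor-like polarizable continuum model of acetonitrile is 4.2 kcal/mol higher than counted from the separated molecules. One caution: in a basis of this size each partner borrows the other's basis functions once the two are close, which lowers the complex and the transition state by a few kcal/mol against the separated molecules (basis-set superposition).

What remains is where the step leads. The path has an 11.7 kcal/mol reaction energy in electronic energy between the minima at the two ends of the path at B3LYP-D3(BJ)/ma-def2-SVP (with p functions on hydrogen) in a conductor-like polarizable continuum model of acetonitrile. The step has a 17.9 kcal/mol reaction energy in electronic energy between the minima at the two ends of the path at ωB97M-V/def2-TZVP//B3LYP-D3(BJ)/ma-def2-SVP (with p functions on hydrogen) in a conductor-like polarizable continuum model of acetonitrile.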